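`C1CC(CCN1C(=O)[CH2:8][N:3]1[CH2:1][CH2:2][CH:7]([C:6]([OH:10])=[O:9])[CH2:4][CH2:11]1)n1cc(cn1)-c1c2c([n:5]cn1)[nH]cc2`

The part that moves is the saturated ring C2-C1-N3-C11-C4-C7, with C7 bonded back to C2, in this molecule: `C1CC(CCN1C(=O)[CH2:8][N:3]1[CH2:1][CH2:2][CH:7]([C:6]([OH:10])=[O:9])[CH2:4][CH2:11]1)n1cc(cn1)-c1c2c([n:5]cn1)[nH]cc2` The step is a piperidine ring moving out of its chair. C8 on N3 is axial and C6 on C7 is axial in the starting chair. N3 carries the amide arm through C8, and C7 carries the carboxylic acid through C6. Behind both energies and geometries stands a neural network potential named OrbMol v2.

The forecast began from the familiar cost of taking a saturated amine ring out of its chair, and the forecaster judged that N3 softened the torsions a little, as bonds to nitrogen twist cheaply and nitrogen bears no axial hydrogen. It then noted that the start was no relaxed chair: C8 and C6 stood axial on opposite faces, each crowded by the axial hydrogens on its own side. That crowding lifted the reference minimum and eased as the ring flattened and twisted, so both the barrier and the end energy were expected to fall somewhat relative to the plain ring. The forecaster also saw that the nitrogen lone pair shared a face with C6, and that a boat could bring the acid toward it without inversion at nitrogen. Pointing H10 at N3, however, needed the unfavourable acid rotamer, with H10 turned away from O9, so only modest extra stabilisation of the end form was allowed. The amide arm on C8 and the remote heteroaromatic unit were treated as spectators, and the forecaster committed to a barrier a little below the parent value and an end form not far above the start.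

The two minima are a chair and a boat-like form. The total pucker of the ring goes from 0.55 Å in the chair to 0.55 Å in the transition state and to 0.73 Å in the boat-like form. The angle sum at N3 goes from about 340° in the chair to 338° at the saddle and to about 340° in the boat-like form. The zero is the first minimum, with gas-phase electronic energy. The computation returns a barrier of 12.7 kcal/mol. The path started from one starting conformer. The second minimum sits 8.3 kcal/mol above the first. That end form then requires 4.4 kcal/mol for the reverse step. H10 belongs to the acid hydroxyl group, and N5 lies in the fused heteroaromatic unit at the end of the amide arm. H10···N5 passes from 2.3 Å through 6.0 Å in the transition structure to 6.6 Å. The group joined through C6-C7 turns as well. The potential was trained to match ωB97M-V/def2-TZVPD. The guess of 8.5 kcal/mol for the barrier ended up 4.2 kcal/mol too low. The guess for the end minus the start, 3.0 kcal/mol, turned out 5.3 kcal/mol too low. Whether this chair is the lower of the two was not computed. The inverted chair lies beyond this step and was left out.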